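`C/[CH:4]=[S+:1]/[O-:8].FC(F)(F)[C:7]#[C:6]C(F)(F)F>>C[C@@H:4]1[S:1][O:8][C:6](C(F)(F)F)=[C:7]1C(F)(F)F`

`COC(OC)/[CH:4]=[S+:1]/[O-:8].FC(F)(F)[C:7]#[C:6]C(F)(F)F>>COC(OC)[C@@H:4]1[S:1][O:8][C:6](C(F)(F)F)=[C:7]1C(F)(F)F`

The pair shown is made of two reactions of a single class: from left to right as drawn, a 1,3-dipolar cycloaddition of a sulfine (a thiocarbonyl oxide) to an alkyne each time.

The single change between the two reactions is the group on C4: the methyl member carries a methyl group there, and the dimethoxymethyl member carries a dimethoxymethyl group, a carbon with one hydrogen and two methoxy groups. On the left-hand side of each reaction stand two molecules. One is the sulfine, in which C4 is doubly bonded to S1 and S1 is singly bonded to O8, with a formal positive charge on S1 and a formal negative charge on O8. The other is the same alkyne in both members, with the triple bond C7-C6 and a trifluoromethyl group on each of these two carbons. On the right-hand side stands one molecule with a five-membered ring, made up of C4, S1, O8, C6 and C7, and it bears no formal charges. Two bonds are new there: C4-C7 and O8-C6. C4-S1 drops to a single bond, and C7-C6 is a double bond on the right-hand side. No atom-to-atom link of the left-hand side is gone on the right-hand side. The changed group is bonded directly to C4 on both sides, an atom whose bonds change. On the right-hand side, C4 is the ring carbon between S1 and C7. In the dimethoxymethyl member, the two methoxy oxygens stand further off, two bonds from C4.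

Both reaction energies are defined alike: the difference between the separate, relaxed molecules of the two sides, with the left-hand side subtracted; the four numbers rest on the structures optimised at B3LYP-D3(BJ)/def2-SVP; only the level changes; the reaction energies stay electronic and in the gas phase; lower means more negative or less positive, and a lower member is named only where the two differ by more than 1.0 kcal/mol.

At B3LYP/def2-SVP, -63.8 kcal/mol is computed as the reaction energy of the methyl member, -66.7 kcal/mol as that of the dimethoxymethyl member; the two differ by 2.9 kcal/mol, with the dimethoxymethyl member the lower.

Taken at B3LYP-D3(BJ)/def2-SVP, the reaction energy is -71.8 kcal/mol in the methyl member's case and -76.6 kcal/mol in the dimethoxymethyl member's, so that the dimethoxymethyl member lies 4.8 kcal/mol lower.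

On paper, the dimethoxymethyl member's reaction forwards and the methyl member's backwards add up to an exchange, whose energy is the dimethoxymethyl member's reaction energy less the methyl member's.

As the level changes, the methyl member's reaction energy shifts by -8.0 kcal/mol, the dimethoxymethyl member's by -9.9 kcal/mol; with its sign, the difference is -2.9 kcal/mol before and -4.8 kcal/mol after the change, 1.9 kcal/mol apart.

The count for this class covers 566 pairs built from 461 reactions: this change of level shifts a reaction energy by 8.4 kcal/mol and the difference within a pair by 0.7 kcal/mol, median sizes; in eight pairs out of ten the difference changes by at most 1.3 kcal/mol; 429 pairs can be ranked at B3LYP/def2-SVP, and at B3LYP-D3(BJ)/def2-SVP the ranking is unchanged in 390, reversed in 1 and lost, as too close, in 38; that count includes this pair.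

If the pair is a new one of this class, take the difference at B3LYP-D3(BJ)/def2-SVP to be its value at B3LYP/def2-SVP: within 1.3 kcal/mol of that value eight times out of ten; in 390 of the 429 ranked pairs the lower member stays the same; for a single reaction energy the median shift is 8.4 kcal/mol, two times the difference's 0.7 kcal/mol or more; the accuracy of either level is not what these counts test.

This pair: a change of 1.9 kcal/mol in the difference, outside the 1.3 kcal/mol that covers eight pairs in ten; the dimethoxymethyl member stays the lower member, at B3LYP/def2-SVP and at B3LYP-D3(BJ)/def2-SVP.

How often such an estimate holds was counted on some computed cases of the class; for further cases it may hold less often.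

The def2-SVP basis is too small for the bonds of oxidised sulfur. With the geometries unchanged, a better level, ωB97M-V/def2-TZVP, gives reaction energies of -59.5 kcal/mol for the methyl member and -62.2 kcal/mol for the dimethoxymethyl member.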